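`FC(F)(F)[C:4]#[N+:2][CH-:6][C:7]1=[C:3]([CH3:5])CCCC1`

The carbon C4 carries a trifluoromethyl group and is joined to N2, which is joined to C6. C6 bears one hydrogen and sits on the ring carbon C7. C7 is doubly bonded to the ring carbon C3, and C3 carries the methyl carbon C5, which holds H5. The whole change is drawn as `FC(F)(F)[C:4]#[N+:2][CH-:6][C:7]1=[C:3]([CH3:5])CCCC1>>FC(F)(F)/[CH:4]=[N:2]/[CH:6]=[C:7]1/CCCC[C:3]1=[CH2:5]`.

As drawn, from left to right, this step is a [1,6] shift of hydrogen from a methyl group, cis to the dipole on the far carbon of the vinyl group, to the nitrile carbon of a C-vinyl nitrile ylide, giving a 2-azatriene.

Which bonds have to change? H5-C5 breaks and H5-C4 forms. In the same step, C5-C3 rises to a double bond, C7-C6 rises to a double bond, C3-C7 drops to a single bond, and C4-N2 drops from a triple to a double bond. What is open is how the hydrogen stands between its two carbons at the saddle point, and what the carbon chain is doing there.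

The hydrogen starts out on C5, with an H5-C5 distance of 1.11 Å at the reactant end of the path. The optimised saddle point has lengths of 1.41 Å for H5-C4 and 1.30 Å for H5-C5 at the transition state. The product has an H5-C4 distance of 1.10 Å at the product end of the path.

How far has each bond to H5 come? To follow the bonds along the path, by bond order is meant the Wiberg bond order in the IAO basis, by charge the IAO charge, at B3LYP-D3(BJ)/def2-SVP. In the calculation, H5-C4 has covered 44% of the way to its product bond order at the transition state, and H5-C5 has covered 44% of the way to its product bond order. H5-C5 and H5-C4 are about equally far along at the transition state. The saddle point has a synchronicity of 0.99 at the transition state. The saddle point is central, and the path has a single stage.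

And the chain of carbons and nitrogen? The saddle point shows a C5-C3 bond order of 1.24 at the transition state and a C7-C6 bond order of 1.27. Beside these stand a C3-C7 bond order of 1.50 and a C6-N2 bond order of 1.44.

What charge does the moving hydrogen carry? The path starts from H5 with a charge of 0.14 e at the reactant end of the path and passes through H5 with a charge of 0.13 e at the transition state.

How high is the climb to this saddle point? For the energies, the setting, unless another is named: electronic energy with zero-point energy, ωB97M-V/def2-TZVP//B3LYP-D3(BJ)/def2-SVP, the gas phase, with a barrier measured from the minimum at the reactant end of the path. The calculation finds a 14.5 kcal/mol barrier in electronic energy with zero-point energy above the minimum at the reactant end of the path at ωB97M-V/def2-TZVP//B3LYP-D3(BJ)/def2-SVP in the gas phase.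

Where does the step end? The two ends of the path are separated by a reaction energy that comes to -17.4 kcal/mol in electronic energy with zero-point energy between the minima at the two ends of the path at ωB97M-V/def2-TZVP//B3LYP-D3(BJ)/def2-SVP in the gas phase.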